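Look at the bonds you have to make and break in `C[N+:4](=[CH2:6])[CH-:3][C:8]1=[C:5]([CH3:10])CCC1>>C[N:4]([CH3:6])/[CH:3]=[C:8]1/CCC[C:5]1=[CH2:10]`: H10-C6 forms and H10-C10 breaks. The step drawn here, read from left to right, is a [1,6] shift of hydrogen from a methyl group, cis to the dipole on the far carbon of the vinyl group, to the methylene end of a vinyl azomethine ylide, giving an N-methyl-1-aminodiene.

What does the reactant hold? Start at N4, which has a positive formal charge, carries a methyl group and is joined to the methylene carbon C6 by a double bond. N4 is also joined to C3, which bears one hydrogen and a negative formal charge. C3 is tied to C8, a member of a five-membered carbocycle, and C8 is doubly bonded to its ring neighbour C5. And what does C5 carry? The methyl carbon C10, which holds H10.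

Where do the double bonds go? N4-C6 drops to a single bond, which leaves a neutral N4 bearing two methyl groups. C8-C3 rises to a double bond, C5-C8 drops to a single bond, and C10-C5 rises to a double bond. Each of the ring carbons C8 and C5 now bears a double bond pointing out of the ring, and the product has no formal charges.

Counted from the reactant at its lowest located minimum: electronic energies, gas phase, geometries from B3LYP-D3(BJ)/def2-SVP throughout. This step's barrier is 5.9 kcal/mol at B3LYP-D3(BJ)/def2-SVP and 8.4 kcal/mol at B3LYP-D3(BJ)/def2-TZVP: it moves by +2.5 kcal/mol. The median move among 127 steps of its class computed alike is +2.2 kcal/mol; eight of ten of those steps lie between +1.8 kcal/mol and +2.5 kcal/mol: this step lies at the upper edge of that span. The class's median added to the barrier at B3LYP-D3(BJ)/def2-SVP estimates the barrier at B3LYP-D3(BJ)/def2-TZVP for a next step computed alike, 0.4 kcal/mol being the allowance: no fewer than eight of ten counted steps lay within the allowance. This step's own barriers, 5.9 kcal/mol at B3LYP-D3(BJ)/def2-SVP and 8.4 kcal/mol at B3LYP-D3(BJ)/def2-TZVP, differ by 2.5 kcal/mol; with the median added the sum reads 8.1 kcal/mol and misses by 0.3 kcal/mol: within the allowance. This step is itself among the 127 steps counted.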